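This case opens with the frontier orbital energies of the two reactants in `CC[C:1]#[N+:2][N-:9]C.C[C@H](C(F)F)[CH:5]=[O:3]>>CC[C:1]1=[N:2][N:9](C)[C@@H:5]([C@H](C)C(F)F)[O:3]1`. As drawn, from left to right, this step is a 1,3-dipolar cycloaddition of a nitrile imine to a carbonyl group. Partner A is `CC[C:1]#[N+:2][N-:9]C`, which bears C1, N2 and N9, and partner B is `C[C@@H]([CH:5]=[O:3])C(F)F`, which bears O3 and C5. For partner A the calculation places the HOMO of partner A at -5.7 eV at B3LYP-D3(BJ)/def2-SVP and the LUMO of partner A at -0.3 eV at B3LYP-D3(BJ)/def2-SVP. Partner B has the HOMO of partner B at -7.5 eV at B3LYP-D3(BJ)/def2-SVP and the LUMO of partner B at -1.2 eV at B3LYP-D3(BJ)/def2-SVP. Which pairing of occupied and empty orbitals lies closer? The gap from the HOMO of partner B to the LUMO of partner A at B3LYP-D3(BJ)/def2-SVP, 7.2 eV, is larger than the gap from the HOMO of partner A to the LUMO of partner B at B3LYP-D3(BJ)/def2-SVP, 4.5 eV.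

The drawn structures set the remaining questions. C1 carries the ethyl group and is joined to N2, which has the positive formal charge; N9 has the negative formal charge and carries the methyl group. C5 is the carbonyl carbon, and its substituent is a carbon bearing a methyl group and a difluoromethyl group. Two bonds form, C1-O3 and N9-C5. The O3-C5 bond drops to a single bond, and C1-N2 is drawn triple in partner A and double in the product. The product holds a ring of five atoms: C1, N2, N9, C5 and O3. Do the two new bonds progress evenly, and which partner gives electrons?

The charges are IAO charges and the bond orders are of Wiberg's kind, in the IAO basis, at B3LYP-D3(BJ)/def2-SVP. The optimised saddle point shows lengths of 2.23 Å for C1-O3 and 2.06 Å for N9-C5 at the transition state. At the other end of the path stand C1-O3 at 1.38 Å at the product end of the path and N9-C5 at 1.47 Å. How far has each new bond come? C1-O3 has covered 18% of the way to its product bond order at the transition state, and N9-C5 has covered 36% of the way to its product bond order. N9-C5 is further along than C1-O3 at the transition state. Where between reactant and product does this structure lie? The transition state is early, and the calculation assigns it a synchronicity of 0.66 at the transition state. As for the flow of electrons, partner A has given up 0.24 e of charge at the transition state, and partner B has taken up 0.24 e of charge at the transition state.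

What does it cost to bend each partner into shape? Unless something else is named, an energy here is a free energy (low modes after Grimme, 1 M) at ωB97M-V/def2-TZVP on geometries from B3LYP-D3(BJ)/def2-SVP in the gas phase and a barrier is counted from the separated molecules. For the bending itself, the electronic distortion energy of partner B at B3LYP-D3(BJ)/def2-SVP in the gas phase, 7.7 kcal/mol, is smaller than that of partner A, 14.9 kcal/mol. The same structure has an electronic interaction energy of -27.5 kcal/mol between the two distorted partners at the transition state at B3LYP-D3(BJ)/def2-SVP in the gas phase. How high is the barrier? The calculation gives a barrier that comes to 11.6 kcal/mol in free energy (low modes after Grimme, 1 M) above the separated molecules at ωB97M-V/def2-TZVP//B3LYP-D3(BJ)/def2-SVP in the gas phase. Where does the step end? It closes with a -46.4 kcal/mol reaction energy in free energy (low modes after Grimme, 1 M) between the separate, relaxed molecules of the two sides at ωB97M-V/def2-TZVP//B3LYP-D3(BJ)/def2-SVP in the gas phase.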